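The bonds to be made and broken can all be read from the drawing: `C[C:8](C)=[NH:5].O=[CH2:6]>>C[CH:8](C)[NH:5][CH:6]=O`. C8-H6 and N5-C6 are the two new bonds, C6-H6 breaks, and C8-N5 drops to a single bond. In plain words, H6 leaves the aldehyde carbon C6 and lands on the imine carbon C8, which keeps its two methyl groups, while N5 picks up C6 in the same step. C6 keeps its oxygen, so the product is a formamide with an isopropyl group on nitrogen. At the saddle point the reacting atoms form a ring of four atoms: C8, N5, C6 and H6. That saddle point and the minima on both sides were optimised at B3LYP-D3(BJ)/def2-SVP in gas phase, and every other level here is a single point on those geometries.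

How high is the climb to this ring, and by how much does the number differ from one level to another? To keep the count straight, the level is B3LYP-D3(BJ)/def2-SVP in the gas phase and the energies are given in electronic energy, unless something else is named; a barrier is counted from the separated molecules. The step has to clear a barrier in electronic energy above the separated molecules at B3LYP-D3(BJ)/def2-SVP in the gas phase that comes to 39.8 kcal/mol.

The next level keeps the basis set. The calculation gives a barrier in electronic energy above the separated molecules at B3LYP/def2-SVP//B3LYP-D3(BJ)/def2-SVP in the gas phase that comes to 43.8 kcal/mol. Set against B3LYP-D3(BJ)/def2-SVP, B3LYP/def2-SVP//B3LYP-D3(BJ)/def2-SVP raises the barrier, counted from the separated molecules, by 3.9 kcal/mol, both in electronic energy in the gas phase.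

The last level changes functional and basis set at once. This single point yields a barrier in electronic energy above the separated molecules at M06-2X/def2-TZVP//B3LYP-D3(BJ)/def2-SVP in the gas phase that comes to 42.4 kcal/mol. Set against B3LYP-D3(BJ)/def2-SVP, M06-2X/def2-TZVP//B3LYP-D3(BJ)/def2-SVP raises the barrier, counted from the separated molecules, by 2.5 kcal/mol, both in electronic energy in the gas phase.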